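The question is which bonds change in this step and where its barrier stands among the steps of its class. The alkyne `c1csc([C:5]#[CH:8])c1` carries a thiophene ring on C5, attached through the ring carbon next to the ring sulfur, and a hydrogen on the terminal carbon C8. The sulfenic acid `C[S:3][OH:6]` carries a methyl group on S3, and O6 links S3 to H6. The step as drawn is `c1csc([C:5]#[CH:8])c1.C[S:3][OH:6]>>C[S@@:3](/[CH:8]=[CH:5]/c1cccs1)=[O:6]`. As drawn, from left to right, this step is a syn addition of a sulfenic acid to an alkyne over five centres, giving the vinyl sulfoxide. Two bonds form and one breaks. O6-H6 breaks. H6 goes to the internal alkyne carbon, where C5-H6 forms, and S3 bonds to the terminal carbon, where C8-S3 forms. In the product `C[S@@:3](/[CH:8]=[CH:5]/c1cccs1)=[O:6]`, C5-C8 is a double bond with the thiophene ring and S3 trans across it, and O6 stands on S3 as a doubly bonded oxygen beside the methyl group. Counted from the separated molecules: electronic energies, gas phase, geometries from B3LYP-D3(BJ)/def2-SVP throughout. This step's barrier is 7.4 kcal/mol at B3LYP-D3(BJ)/def2-SVP and 12.8 kcal/mol at ωB97M-V/def2-TZVP: it moves by +5.4 kcal/mol. Over 338 steps of the class, computed alike, that change has a median of +6.1 kcal/mol; its middle eight tenths run from +5.4 kcal/mol to +6.8 kcal/mol: this step lies at the lower edge of that span. For a next step computed alike expect the barrier at ωB97M-V/def2-TZVP within 0.7 kcal/mol of its barrier at B3LYP-D3(BJ)/def2-SVP plus the class's median: in the class itself that held for eight of ten or more of the steps. This step's own barriers, 7.4 kcal/mol at B3LYP-D3(BJ)/def2-SVP and 12.8 kcal/mol at ωB97M-V/def2-TZVP, differ by 5.4 kcal/mol; the median puts the sum at 13.5 kcal/mol, a distance of 0.7 kcal/mol: within the allowance. This step belongs to the 338 steps counted.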